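Note to self: start with the groups around the reacting atoms in `COC[C@H]1[C@H](C(=O)OC)[C@H:6]2[N:3]=[N:2][C@@H:9]1[CH:4]=[N:5]2>>COC[C@H]1[C@H](C(=O)OC)[CH:6]=[N:5][CH:4]=[CH:9]1.[N:2]#[N:3]`. The reactant has two bridgehead carbons, C6 and C9, and each carries one hydrogen. C6 is bonded to N3, to N5 and to a ring carbon holding the methyl ester group. C9 is bonded to N2, to C4 and to a ring carbon holding the methoxymethyl group. Those two substituted ring carbons are bonded to each other.

As drawn, from left to right, this step is a retro-Diels-Alder loss of dinitrogen from the bridged adduct of an azine and an alkene or allene.

Drawn out, the reactant is a bicycle with three two-atom bridges between C6 and C9: N3 and N2 joined by a double bond, N5 and C4 joined by a double bond, and the pair of substituted carbons. Each of its rings is six-membered.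

Two bonds break: C9-N2 and N3-C6. That frees the N2-N3 bridge as a separate molecule, and N2-N3 rises to a triple bond. In the remaining skeleton, C9-C4 rises to a double bond, C6-N5 rises to a double bond, and N5-C4 drops to a single bond. In the product, one six-membered ring stands in place of the bicycle, with N5 as its one nitrogen.

The class here is one where one molecule passes through the saddle point; the barriers stand above the reactant at its lowest located minimum, and B3LYP-D3(BJ)/def2-SVP, gas phase, supplied energies, geometries and harmonic frequencies. Zero-point energy is what a molecule's vibrations keep at absolute zero; a barrier takes in its change from starting point to saddle point. This step's barrier is 8.2 kcal/mol in electronic energy and 6.2 kcal/mol with zero-point energy: a correction of -2.0 kcal/mol. -1.9 kcal/mol is the median correction over 562 of the class's steps, and -2.0 kcal/mol to -1.7 kcal/mol holds four in five of them; the step told here lies at the lower end of that range. The class's lesson for a further step: electronic barrier less 1.9 kcal/mol for the barrier with zero-point energy; a margin of 0.2 kcal/mol covered at least four in five counted steps. What the median correction gives here, 6.3 kcal/mol, misses the computed 6.2 kcal/mol by 0.1 kcal/mol: inside the margin.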